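Student: How high is the barrier when `CC=O` and `COC#N` combine to `COC(C)OC#N`, and how does the number depend on the level chosen?

Tutor: Let us begin with the drawn structures. In `C[CH:3]=[O:5]` the carbon C3 bears a methyl group and a hydrogen, and it is doubly bonded to the oxygen O5. In `C[O:7][C:6]#N` the oxygen O7 sits between a methyl group and the carbon C6, and C6 carries the nitrogen of the cyano group through a triple bond. Now look at `C[O:7][CH:3](C)[O:5][C:6]#N`. The methoxy oxygen O7 is attached to C3, and the cyano carbon C6 is attached to O5. So C3-O7 forms, O5-C6 forms, O7-C6 breaks, and C3-O5 drops to a single bond. In effect the aldehyde's carbon-oxygen unit is inserted between the methoxy oxygen and the cyano carbon. At the saddle point the reacting atoms C3, O5, C6 and O7 form a ring of four atoms.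

Two things are open. How high is the climb to that saddle point at the level where the geometries were optimised? And what do the other levels give as single points on those same optimised structures?

A convention comes before any energy: the level is B3LYP-D3(BJ)/def2-SVP in the gas phase and the energies are given in electronic energy, unless something else is named; a barrier is counted from the separated molecules. For this insertion, the barrier in electronic energy above the separated molecules in the gas phase, always with the saddle point and the minima on both sides as optimised at B3LYP-D3(BJ)/def2-SVP, comes to 47.8 kcal/mol at B3LYP-D3(BJ)/def2-SVP, 50.9 kcal/mol at M06-2X/def2-TZVP and 50.1 kcal/mol at ωB97M-V/def2-TZVP.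

Next come the shifts against the geometry's own level, one level after another. For the first of them, in electronic energy in the gas phase, the change from B3LYP-D3(BJ)/def2-SVP to M06-2X/def2-TZVP//B3LYP-D3(BJ)/def2-SVP raises the barrier, counted from the separated molecules, by 3.1 kcal/mol. For the remaining one, in electronic energy in the gas phase, the change from B3LYP-D3(BJ)/def2-SVP to ωB97M-V/def2-TZVP//B3LYP-D3(BJ)/def2-SVP raises the barrier, counted from the separated molecules, by 2.2 kcal/mol.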